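Let us start with what we have on the board: `C1C[N+:6]([O-:1])=[CH:4]C1.C[C:8](C=O)=[CH2:3]>>C[C@:8]1(C=O)[O:1][N:6]2CCC[C@@H:4]2[CH2:3]1`. C8 carries a methyl group and a formyl group, while C3, the other carbon of that double bond, is a plain methylene. On the other molecule O1 sits on N6, which bears the formal positive charge, and N6 is double-bonded to C4, a ring carbon with one hydrogen. That ring is five-membered.

As drawn, from left to right, this step is a 1,3-dipolar cycloaddition of a nitrone to an alkene.

Two bonds form, C4-C3 and O1-C8. C4-N6 and C3-C8 each drop to a single bond.

What should this cost? The forecaster reasoned that the formyl group should make C3 the electrophilic end of the alkene and suit C4, mistaking C4 for the nucleophilic end, which in a nitrone is the oxygen. It thought the methyl group on C8 would add some cost at the oxygen end. The forecaster expected a small further cost for building a quaternary centre. The forecaster reasoned that two sigma bonds in place of two pi bonds should make the step strongly exothermic. It thought the new bicyclic framework and the quaternary carbon would temper that.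

Now for real energies, and we agree on our terms: here the level is ωB97M-V/def2-TZVP//B3LYP-D3(BJ)/def2-SVP in the gas phase, energies are told in electronic energy and a barrier is measured from the separated molecules, save where something else is named. The transition state computed for this step is the exo one. The calculation finds a barrier of 11.2 kcal/mol above the separated molecules, in electronic energy at ωB97M-V/def2-TZVP//B3LYP-D3(BJ)/def2-SVP in the gas phase. The blind forecast of 14.0 kcal/mol for the barrier in electronic energy above the separated molecules at ωB97M-V/def2-TZVP//B3LYP-D3(BJ)/def2-SVP in the gas phase proved 2.8 kcal/mol too high.

Next we move the zero. The two partners can also sit in a complex, a starting point of its own, and there we have a barrier of 18.1 kcal/mol above the complex of the two partners, in electronic energy at ωB97M-V/def2-TZVP//B3LYP-D3(BJ)/def2-SVP in the gas phase. The gap between our two zeros deserves its own line on the board. Counted from the complex of the two partners the barrier in electronic energy at B3LYP-D3(BJ)/def2-SVP in the gas phase is 9.5 kcal/mol higher than counted from the separated molecules. Keep basis-set superposition in mind: with a double-zeta basis, partners that sit close use each other's basis functions, so the complex and the saddle point both come out a few kcal/mol too low relative to the separated molecules.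

Now we hold the structures still and change the method. Here is the row of values: keeping the structures of the saddle point and of the minima on both sides as B3LYP-D3(BJ)/def2-SVP gave them, the barrier in electronic energy above the separated molecules in the gas phase is 4.7 kcal/mol at B3LYP-D3(BJ)/def2-SVP, 10.0 kcal/mol at M06-2X/6-311+G(d,p), 12.4 kcal/mol at M06-2X/def2-TZVP, 10.4 kcal/mol at ωB97X-D/6-311+G(d,p) and 11.2 kcal/mol at ωB97M-V/def2-TZVP. We take the shifts one by one. To begin, going from B3LYP-D3(BJ)/def2-SVP to M06-2X/6-311+G(d,p)//B3LYP-D3(BJ)/def2-SVP, in electronic energy in the gas phase, raises the barrier, counted from the separated molecules, by 5.3 kcal/mol. Next, going from B3LYP-D3(BJ)/def2-SVP to M06-2X/def2-TZVP//B3LYP-D3(BJ)/def2-SVP, in electronic energy in the gas phase, raises the barrier, counted from the separated molecules, by 7.7 kcal/mol. Then going from B3LYP-D3(BJ)/def2-SVP to ωB97X-D/6-311+G(d,p)//B3LYP-D3(BJ)/def2-SVP, in electronic energy in the gas phase, raises the barrier, counted from the separated molecules, by 5.7 kcal/mol.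

Last we surround the molecules with a continuum. For the first medium, going from the gas phase to a conductor-like polarizable continuum model of toluene at B3LYP-D3(BJ)/def2-SVP, in electronic energy, raises the barrier, counted from the separated molecules, by 1.5 kcal/mol. With the second model, going from the gas phase to the SMD (solvation model based on density) continuum model of toluene at B3LYP-D3(BJ)/def2-SVP, in electronic energy, raises the barrier, counted from the separated molecules, by 1.8 kcal/mol. Turning to the other solvent, going from the gas phase to a conductor-like polarizable continuum model of acetonitrile at B3LYP-D3(BJ)/def2-SVP, in electronic energy, raises the barrier, counted from the separated molecules, by 2.7 kcal/mol. And finally, going from the gas phase to the SMD (solvation model based on density) continuum model of acetonitrile at B3LYP-D3(BJ)/def2-SVP, in electronic energy, raises the barrier, counted from the separated molecules, by 2.1 kcal/mol.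

Where does the step lead? We write down a -32.7 kcal/mol reaction energy between the separate, relaxed molecules of the two sides, in electronic energy at ωB97M-V/def2-TZVP//B3LYP-D3(BJ)/def2-SVP in the gas phase. The blind forecast of -27.0 kcal/mol for the reaction energy in electronic energy between the separate, relaxed molecules of the two sides at ωB97M-V/def2-TZVP//B3LYP-D3(BJ)/def2-SVP in the gas phase proved 5.7 kcal/mol too high. We also note a -22.7 kcal/mol reaction energy between the minima at the two ends of the path, in electronic energy at ωB97M-V/def2-TZVP//B3LYP-D3(BJ)/def2-SVP in the gas phase. Beside it we put a -14.7 kcal/mol reaction energy between the minima at the two ends of the path, in electronic energy at B3LYP-D3(BJ)/def2-SVP in the gas phase.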